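`[Pd+:5](<-[OH:2][B-:4]1([c:6]2ccc(F)cc2)OCCO1)([c:1]1c(-c2ccc(C(F)(F)F)cc2)onc1C(=O)Nc1cccc(c1)O)<-[P:3](C(C)C)(C(C)C)C(C)C`

Next to the metal we count three donors: C1, a carbon of an isoxazole ring; O2, a hydroxy oxygen that gives both its electrons to Pd5; and P3. Here is the step: `[Pd+:5](<-[OH:2][B-:4]1([c:6]2ccc(F)cc2)OCCO1)([c:1]1c(-c2ccc(C(F)(F)F)cc2)onc1C(=O)Nc1cccc(c1)O)<-[P:3](C(C)C)(C(C)C)C(C)C>>[Pd:5]([c:6]1ccc(F)cc1)(<-[P:3](C(C)C)(C(C)C)C(C)C)(<-[OH:2][B:4]1OCCO1)[c:1]1c(-c2ccc(C(F)(F)F)cc2)onc1C(Nc1cc(O)ccc1)=O`. The source of the energies and structures is OrbMol v2 (a neural network potential). P3 belongs to triisopropylphosphine.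

We read the isoxazole first. Beside C1 it carries a trifluoromethylphenyl group on one flank and, on the other, an amide whose nitrogen bears a hydroxyphenyl ring. Its ring oxygen and nitrogen lie on the far side from C1. Behind O2 we find B4, a negatively charged boron with four neighbours: O2, the two oxygens of a five-membered ring closed by an ethylene bridge, and C6, a carbon of a fluorophenyl ring. Pd5 carries the positive charge. The change drawn is a transmetalation from boron to palladium. C6 leaves B4 for Pd5.

The drawing leaves us questions. How far does C6 stand from Pd5 at each point, and how soon does it let go of B4? Where does C6 stand relative to P3 as it crosses? What happens to the link between B4 and O2? How much energy does the crossing cost?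

We follow C6 first. At the start C6 is bound to B4 and already reaches the fourth site on Pd5. Pd5-C6 is 2.35 Å in the starting form, 2.15 Å at the top of the barrier and 2.04 Å in the final form. C6-B4 is 1.64 Å in the starting form and 1.99 Å at the top of the barrier. At the top of the barrier C6 stands opposite P3, and O2 opposite C1.

Now we turn to the oxygen side. B4-O2 moves from 1.57 Å through 1.46 Å at the top of the barrier to 1.39 Å. The angle C6-Pd5-O2 runs from 69° through 79° at the top of the barrier to 88°. Pd5-P3 is 2.34 Å at the top of the barrier, against 2.27 Å in the starting form and 2.41 Å in the final form.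

The final drawing is neutral at both atoms, with B4 holding O2 and the two ring oxygens, and Pd5 holding four groups. The potential was trained to match ωB97M-V in def2-TZVPD. Now we turn to the energies. Barriers count from the starting form, in gas-phase electronic energy. We climb to a saddle point 9.3 kcal/mol above the start. A single initial conformer underlies the barrier. Past the saddle, the path runs down to the final form. The end lies 1.7 kcal/mol below the start, and the final form faces 11.0 kcal/mol for the reverse step. Only this step of the coupling was computed, starting from the bound boronate.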